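Look at the left side of this reaction, `CCC(=O)[C@@:8]1(CC)[CH2:5][C:4](=O)[O:7]1>>CCC(=O)[C:8](CC)=[O:7].O=[C:4]=[CH2:5]`, and begin with what sits on the ring. What do you see? A four-membered lactone: the ring runs C8, C5, C4, O7 and back to C8. C4 is the carbonyl carbon of the lactone, and it carries its own oxygen outside the ring, beside the ring oxygen O7. C5 is a methylene group between C4 and C8. C8 has no hydrogen: besides its two ring bonds it carries an ethyl group and a propanoyl group, and the drawing gives it a defined configuration.

What does the right side ask of you? Take the products one at a time. The diketone `CCC(=O)[C:8](=[O:7])CC` holds C8 and O7, and the ketene `[CH2:5]=[C:4]=O` holds C5, C4 and the oxygen on C4. Which ring bonds must go? C5-C8 breaks and O7-C4 breaks. These are the two ring bonds that share no atom, so the ring comes apart into two fragments. The other two ring bonds stay in place: C5-C4 rises to a double bond, and C8-O7 rises to a double bond.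

What becomes of each carbon? C8 ends up as a ketone carbon, bonded to O7, to the ethyl group and to the carbonyl carbon of the propanoyl group, and its stereocentre is gone. The ethyl and propanoyl groups pass through the step with none of their bonds changing. C4 ends up with two double bonds, one to C5 and one to its own oxygen. C5 keeps its two hydrogens and becomes the methylene end of the ketene. How high is the barrier to all of this?

No structure was relaxed in a solvent: each number there rests on single points at the gas-phase geometries and is set against the gas phase; energies are electronic, at B3LYP-D3(BJ)/def2-SVP, the barrier counted from the minimum at the reactant end of the path; 0.5 kcal/mol or less counts as about the same. The calculation gives this step a barrier of 52.6 kcal/mol in the gas phase. The conductor-like model raises the barrier by 2.0 kcal/mol in acetonitrile and raises it by 1.2 kcal/mol in toluene. SMD raises the barrier by 2.4 kcal/mol in acetonitrile and raises it by 1.4 kcal/mol in toluene. For each solvent the two continuum models, the conductor-like one and SMD, give barriers within 0.5 kcal/mol of each other. Charges are IAO charges. The labelled atoms as drawn are the ring atoms C4, C5, O7 and C8: C5-C8 and O7-C4 break, while C5-C4 and C8-O7 each rise to a double bond. At the transition state the labelled atoms bear 0.22 e more charge, signs aside, than at the reactant end of the path. Take the 2,962 steps computed alike whose labelled atoms bear over 0.10 e more charge, signs aside, at the transition state: in every 100 of them acetonitrile in the conductor-like model lowers the barrier in 71, leaves it about the same in 20 and raises it in 9; this step is among the 9 with the higher barrier; in SMD acetonitrile raises this step's barrier.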